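In `O=[C:4]([CH:3]=[N+:7]=[N-:8])[CH2:5]C(F)F>>[N:8]#[N:7].O=[C:4]=[CH:3][CH2:5]C(F)F`, C5-C3 forms. C5-C4 breaks. C3-N7 breaks. The step drawn here, read from left to right, is a Wolff rearrangement. The reactant `[N-:8]=[N+:7]=[CH:3][C:4](=O)[CH2:5]C(F)F` is a diazo ketone. C4 carries the carbonyl oxygen and is bonded to C3 and to the methylene carbon C5, which bears a difluoromethyl group. C3 bears one hydrogen and the diazo unit, with a formal positive charge on N7 and a formal negative charge on N8. C5 passes from C4 to C3. With the loss of C3-N7, atoms N7 and N8 leave as molecular nitrogen, `[N:8]#[N:7]`, in which N7-N8 is drawn as a triple bond. The other product, `O=[C:4]=[CH:3][CH2:5]C(F)F`, is a ketene, in which C4-C3 rises to a double bond. A solvent model enters by single points alone, on the geometries optimised in the gas phase; the barriers told here are electronic energies, all at B3LYP-D3(BJ)/def2-SVP; barriers are heights above the reactant at its lowest located minimum. For this step a barrier of 44.9 kcal/mol in a conductor-like polarizable continuum model of acetonitrile stands beside one of 45.5 kcal/mol in the SMD (solvation model based on density) continuum model of acetonitrile: a change of +0.6 kcal/mol. Among the steps counted for the class, 110 in all, the shift of the barrier has +0.6 kcal/mol as its median and +0.3 kcal/mol to +0.8 kcal/mol as the span of eight in ten; this step is one of the counted; it lies within that span. Turning to a further step of this class, add 0.6 kcal/mol to the value in the conductor-like model of acetonitrile, and the result estimates that step's barrier in the SMD model of acetonitrile; that estimate has a margin of 0.3 kcal/mol (so far does the span reach from its median); the margin is on the shift alone, not on how true either model is. For the step at hand, 44.9 kcal/mol plus 0.6 kcal/mol gives 45.5 kcal/mol, the very value computed in the SMD model of acetonitrile, to the tenth; with nothing added the gap would be 0.6 kcal/mol. On the same geometries the more reliable ωB97M-V/def2-TZVP puts this step's gas-phase barrier 10.5 kcal/mol lower than B3LYP-D3(BJ)/def2-SVP does.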